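The forecaster thought of the aldehyde group at once. Before I follow it, I write the step down: `Cl/[CH:7]=[CH:9]/[CH:3]=[CH2:4].CC[C:6](C=O)=[CH2:8]>>CC[C@@:6]1(C=O)[CH2:4][CH:3]=[CH:9][C@@H:7](Cl)[CH2:8]1`. The step drawn here, read from left to right, is a Diels-Alder reaction. Partner A is `[CH2:4]=[CH:3]/[CH:9]=[CH:7]/Cl`, which bears C3, C4, C7 and C9, and partner B is `[CH2:8]=[C:6](C=O)CC`, which bears C6 and C8.

I read the drawing atom by atom. Partner A is a chain of four carbons, C7, C9, C3 and C4, with chlorine on C7. C3 and C9 are the inner carbons of that chain. C4 is a methylene end. Partner B has two alkene carbons. C6 carries the ethyl group and the formyl group, and C8 is a methylene end as well. Two bonds form, C4-C6 and C7-C8. C3-C9 rises to a double bond. C4-C3, C9-C7 and C6-C8 each drop to a single bond. I count the product ring: C4, C3, C9, C7, C8 and C6, so six atoms. C6 ends up with four carbon neighbours. C7 keeps its chlorine and becomes a ring carbon.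

Now the forecast, step by step. The forecaster reasoned that the aldehyde group would activate the alkene and keep the barrier down. It thought the ethyl group on C6 would raise the barrier somewhat. The forecaster expected C7-C8 to be the well-advanced bond, with the electrophilic character of the alkene concentrated at C8. It reasoned that C4-C6 would lag well behind at the substituted carbon. The forecaster judged that one advanced bond and one long bond would make a central transition state.

Now I go to the calculation, and I commit to the geometry next. The path runs in one stage. The saddle point is exo, with a ring of six reacting atoms and with the aldehyde carbonyl group s-cis to the reacting double bond beside it, and it carries a single imaginary frequency of 445i cm-1. I take the bond at C8. The optimised structure has a C7-C8 distance of 2.09 Å at the transition state. The forecast of 2.10 Å for C7-C8 is 0.01 Å longer than the calculated value and counts as a hit. Then the bond at C6. In the same geometry I find a C4-C6 distance of 2.47 Å. The forecast of 2.55 Å for C4-C6 is 0.08 Å longer than the calculated value and counts as a hit. For scale I check the finished ring, which has a C4-C6 distance of 1.54 Å at the product end of the path and a C7-C8 distance of 1.53 Å.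

Next I want bond orders. Bond orders are Wiberg bond orders in the IAO basis and charges are IAO charges, at B3LYP-D3(BJ)/def2-SVP. The forming pair shows C7-C8 with a bond order of 0.44 at the transition state and C4-C6 with a bond order of 0.25. Inside partner A, I see C3-C9 with a bond order of 1.37, C4-C3 with a bond order of 1.56 and C9-C7 with a bond order of 1.42. Partner B has C6-C8 with a bond order of 1.42. How far has each forming bond come? C7-C8 has covered 43% of the way to its product bond order, and C4-C6 has covered 26% of the way to its product bond order. The two forming bonds have made 34% of their change in bond order on average. The blind forecast that the transition state would be central does not hold: this is an early transition state.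

Then the electrons. Which way does charge move? Partner A has given up 0.07 e of charge at the transition state, and partner B has taken up 0.07 e of charge at the transition state. The orbitals come one partner at a time. Partner A offers the HOMO of partner A at -6.5 eV at B3LYP-D3(BJ)/def2-SVP, and partner B offers the LUMO of partner B at -1.9 eV at B3LYP-D3(BJ)/def2-SVP. I set the two possible pairings side by side: the gap from the HOMO of partner B to the LUMO of partner A at B3LYP-D3(BJ)/def2-SVP, 5.8 eV, is larger than the gap from the HOMO of partner A to the LUMO of partner B at B3LYP-D3(BJ)/def2-SVP, 4.6 eV.

Now I need energies. The level is ωB97X-D/def2-TZVP//B3LYP-D3(BJ)/def2-SVP in the gas phase, the energies are given in electronic energy and a barrier is counted from the separated molecules, unless something else is named. I settle the ends of the path before the top. The overall step comes with a reaction energy of -42.2 kcal/mol in electronic energy between the separate, relaxed molecules of the two sides at ωB97X-D/def2-TZVP//B3LYP-D3(BJ)/def2-SVP in the gas phase. Then the saddle point, taken apart into its two partners. I compare their bills: the electronic distortion energy of partner A at B3LYP-D3(BJ)/def2-SVP in the gas phase, 19.1 kcal/mol, is larger than that of partner B, 12.6 kcal/mol. The 19.1 kcal/mol of electronic energy to distort partner A, the 12.6 kcal/mol of electronic energy to distort partner B and the electronic interaction energy of -18.3 kcal/mol between them add up to the barrier of 13.4 kcal/mol in electronic energy above the separated molecules at B3LYP-D3(BJ)/def2-SVP in the gas phase. One number is left to place. The step faces a barrier that comes to 21.3 kcal/mol in electronic energy above the separated molecules at ωB97X-D/def2-TZVP//B3LYP-D3(BJ)/def2-SVP in the gas phase. The blind forecast of 21.0 kcal/mol for the barrier in electronic energy above the separated molecules at ωB97X-D/def2-TZVP//B3LYP-D3(BJ)/def2-SVP in the gas phase lies 0.3 kcal/mol under the calculated value and counts as a hit.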